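How high is the barrier for the saturated ring of this molecule? The molecule is drawn here: `C(C)n1nccc1Oc1cc(cnc1NC(NC)=O)[C@@H:2]([CH:3]1[CH2:4][CH2:5][O:7][CH2:6][CH2:1]1)O`. The motion is a tetrahydropyran ring passing out of its chair. Its atoms run C1-C6-O7-C5-C4-C3, a saturated ether with O7 opposite C3. Structures and energies were computed with OrbMol v2, which is a neural network potential. The ring's only substituent is C2, a carbinol carbon bearing a hydroxyl group and the pyridine ring. C2 on C3 is equatorial in the starting chair.

The forecaster began from the familiar cost of taking cyclohexane out of its chair and adjusted it for the ether. Putting O7 in place of a ring carbon gave shorter carbon-oxygen bonds with softer torsions and removed hydrogens, and with them some eclipsing, which argued for a slightly lower barrier, while the twist-boat was held at about the same energy or slightly above it, the compact chair of the ether gaining a little. The substituent on C3 was judged comfortable in the chair. At the transition region this bulky carbinol was taken to stay roughly pseudo-equatorial yet to suffer added eclipsing with hydrogens on C1 and C4, and in the twist-boat to pay a modest crowding penalty. As an offset, the C3 and O7 ends were seen to approach in boat-like shapes, letting the hydroxyl on C2 reach toward O7 for a weak internal hydrogen bond. Only a small gain was credited to it, as the hydroxyl might already have favourable contacts in the start. The forecaster judged that these effects nearly cancelled and committed to values close to those of cyclohexane.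

The ring starts as a chair and ends as a twist-boat. In the chair the ring's puckering amplitude is 0.56 Å, at the top of the barrier 0.58 Å, in the twist-boat 0.78 Å. Barriers count from the first minimum, as gas-phase electronic energy. The calculation gives a barrier of 10.5 kcal/mol. A single initial conformer underlies the barrier. The second minimum sits 5.4 kcal/mol above the first, which leaves 5.1 kcal/mol for the reverse step. The potential imitates ωB97M-V/def2-TZVPD. The guess of 10.3 kcal/mol for the barrier turned out 0.2 kcal/mol too low. For the end minus the start the guess was 5.5 kcal/mol, 0.1 kcal/mol too high. The inverted chair lies beyond this step and was not computed.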